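A: Start at the reactant end, with every bond still as drawn: `C/[CH:7]=[CH:2]/[CH-:6][N+:8](c1ccoc1)=[CH2:3]>>C[C@H:7]1[CH2:3][N:8](c2ccoc2)[CH:6]=[CH:2]1`.

B: As drawn, from left to right, this step is a 1,5-electrocyclisation of a C-vinyl azomethine ylide.

A: Take the left side atom by atom. N8 carries the formal positive charge and is double-bonded to the methylene carbon C3. Next to N8 stands C6, with the formal negative charge. C6 is joined to C2 by a single bond, C2 is double-bonded to C7, and C7 bears the methyl group. The third group on N8 is a furan ring, bound through a ring carbon.

B: And the right side?

A: No formal charges remain. The product is drawn with a five-membered ring. Its members are N8, C3, C7, C2 and C6, with the furan ring still on N8 and the methyl group still on C7.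

B: Which bonds differ between the two drawings?

A: C3-C7 forms, and it is the one new bond. C6-C2 rises to a double bond. N8-C3 drops to a single bond, and C2-C7 drops to a single bond as well.

B: That leaves the heights and the places along the path open. Fix the terms for me.

A: For the energies, unless something else is named, an energy here is an electronic energy at B3LYP-D3(BJ)/def2-SVP in the gas phase and a barrier is counted from the minimum at the reactant end of the path. For the bonds, by bond order is meant the Wiberg bond order in the IAO basis, by charge the IAO charge.

B: Where on the way does the transition state lie?

A: The transition state is reached at 41% of the stretch of the path in which the bonds change.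

B: How far has the forming bond come there?

A: At the transition state the forming bond stands at 30% of its change in bond order; under 40% counts as early and over 60% as late, so it is early; the per cent of the stretch measures something else, the place on the way.

B: What do C3 and C7 show at that point?

A: The point at 41% of the stretch of the path in which the bonds change has an electronic energy at B3LYP-D3(BJ)/def2-SVP in the gas phase of 8.3 kcal/mol above the minimum at the reactant end of the path, with 2.50 Å for C3-C7 (bond order 0.42).

B: How high is the barrier?

A: The calculation has an 8.3 kcal/mol barrier at B3LYP-D3(BJ)/def2-SVP in the gas phase, in electronic energy, above the minimum at the reactant end of the path, beside a 7.5 kcal/mol barrier at ωB97M-V/def2-TZVP//B3LYP-D3(BJ)/def2-SVP in the gas phase, in electronic energy, above the minimum at the reactant end of the path. The path has a single stage.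

B: At which place is C3-C7 half changed?

A: C3-C7 is half changed at 55% of the stretch of the path in which the bonds change.

B: And what do C3 and C7 show toward the close of the stretch?

A: The point at 97% of the stretch of the path in which the bonds change has an electronic energy at B3LYP-D3(BJ)/def2-SVP in the gas phase of 19.1 kcal/mol below the minimum at the reactant end of the path, with 1.75 Å for C3-C7 (bond order 0.94). At 97% of that stretch the path is not yet at its end: the energy there lies 22.4 kcal/mol above the minimum at the product end of the path. The whole step carries a -41.5 kcal/mol reaction energy at B3LYP-D3(BJ)/def2-SVP in the gas phase, in electronic energy, between the minima at the two ends of the path.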